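A: On the left of `O=[c:8]1[o:1][n:4][c:5](-[c:2]2ccc(Cc3ccccc3)nc2)[o:3]1>>O=[C:8]=[O:1].c1ccc(Cc2cc[c:2]([N:4]=[C:5]=[O:3])cn2)cc1` stands a reactant with one five-membered ring. Around that ring run C8, O1, N4, C5 and O3. C8 carries a carbonyl oxygen outside the ring and has O1 and O3 as its ring neighbours. N4 lies between O1 and C5. C5 lies between N4 and O3 and carries a pyridine ring through C2. That pyridine ring also carries a benzyl group, at the carbon next to its nitrogen. On the right stand carbon dioxide, made of C8, O1 and the carbonyl oxygen, and an isocyanate, in which C2 bears N4, N4 bears C5 and C5 bears O3.

B: Which bonds must change between the two sides?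

A: C2-N4 forms. C2-C5 breaks, N4-O1 breaks and C8-O3 breaks. C5-O3 rises to a double bond, and O1-C8 rises to a double bond. As drawn, from left to right, this step is a loss of carbon dioxide from a dioxazolone to an isocyanate (the Lossen type).

B: So the pyridine ring moves from C5 to N4, and C8, O1 and the carbonyl oxygen leave the ring. Give me the conventions, then the distances at C2-N4, C2-C5, N4-O1 and C8-O3.

A: For the numbers, the level is B3LYP-D3(BJ)/def2-SVP in the gas phase and the energies are given in electronic energy, unless something else is named; a barrier is counted from the minimum at the reactant end of the path. Charges are IAO charges and bond orders are Wiberg bond orders in the IAO basis. On those four bonds, at 2% of the stretch of the path in which the bonds change the electronic energy at B3LYP-D3(BJ)/def2-SVP in the gas phase is 10.7 kcal/mol above the minimum at the reactant end of the path, with C2-N4 at 2.40 Å (bond order 0.01), C2-C5 at 1.50 Å (0.99), N4-O1 at 1.46 Å (0.95), C8-O3 at 1.51 Å (0.84).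

B: Where does the transition state lie?

A: The transition state lies at 36% of the stretch of the path in which the bonds change.

B: How high does it stand?

A: The calculation gives a barrier in electronic energy above the minimum at the reactant end of the path at B3LYP-D3(BJ)/def2-SVP in the gas phase that comes to 41.8 kcal/mol. Beside it stands a barrier in electronic energy above the minimum at the reactant end of the path at ωB97M-V/def2-TZVP//B3LYP-D3(BJ)/def2-SVP in the gas phase that comes to 44.7 kcal/mol.

B: How far along are the bond changes at that point?

A: Judged by how far the bond changes have come at the transition state, 45% on average (under 40% early, over 60% late), the transition state is central; the per cent of the stretch says where it lies on the way, which is another measure.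

B: Do the bonds change together or one after the other?

A: Along the path C2-N4 lags behind C8-O3. Also, along the path C2-C5 lags behind N4-O1.

B: And C2-C5 against C8-O3?

A: Along the path C2-C5 lags behind C8-O3.

B: Then turn to C2-N4 and C2-C5, the two bonds at C2.

A: There, at 76% of the stretch of the path in which the bonds change the electronic energy at B3LYP-D3(BJ)/def2-SVP in the gas phase is 4.3 kcal/mol above the minimum at the reactant end of the path, with C2-N4 at 1.57 Å (bond order 0.78), C2-C5 at 1.78 Å (0.29), N4-O1 at 2.54 Å (0.00), C8-O3 at 2.49 Å (0.02). At 76% of that stretch the path is not yet at its end: the energy there lies 50.6 kcal/mol above the minimum at the product end of the path. The step as a whole has a reaction energy of -46.3 kcal/mol in electronic energy between the minima at the two ends of the path at B3LYP-D3(BJ)/def2-SVP in the gas phase.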